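Start with what sits on the reacting atoms in `[CH2:7]=[O+:6][O-:5].CCC[NH:4]C>>CCC[N:4](C)[CH2:7][O:6][OH:5]`: N4 carries a methyl group, a propyl chain and the hydrogen H4, and C7 carries two hydrogens. The step drawn here, read from left to right, is an addition of an N-H bond across a carbonyl oxide. On the left stand two molecules. One is the carbonyl oxide, a chain of three heavy atoms in which C7 is double-bonded to O6, O6 bears a formal positive charge and the end oxygen O5 a formal negative charge. The other is a neutral secondary amine. On the right stands one neutral molecule, a hydroperoxide whose methylene carbon C7 links N4 to O6. Two bonds form: C7-N4 is a new bond from the amine nitrogen to the carbon of the oxide, and O5-H4 is a new bond at the end oxygen. N4-H4 breaks, and H4 passes from N4 to O5. C7-O6 drops to a single bond, and the formal charges on O6 and O5 are gone. The energies are electronic, in the gas phase; the two levels differ in how the energy is computed, not in the structures: the geometries are those of B3LYP-D3(BJ)/def2-SVP; reaction energies are differences between the separate, relaxed molecules of the two sides. This step's reaction energy reads -59.4 kcal/mol at M06-2X/def2-TZVP and -57.7 kcal/mol at ωB97M-V/def2-TZVP; the shift is +1.7 kcal/mol. For this class (41 counted steps), shifts run from +0.4 kcal/mol to +1.6 kcal/mol in eight cases of ten, with a median of +0.9 kcal/mol; this step is among those counted and lies over that span. Given a further step of the class, add 0.9 kcal/mol to its reaction energy at M06-2X/def2-TZVP to estimate the one at ωB97M-V/def2-TZVP, give or take 0.7 kcal/mol (how far that span reaches from its median); such a margin covers the move from one level to the other and says nothing of the error left at the second; the margin, 0.7 kcal/mol, is more than half of the median's 0.9 kcal/mol: the rule tells which way the reaction energy shifts rather than by how much. For this step the rule yields -59.4 kcal/mol plus 0.9 kcal/mol, that is -58.5 kcal/mol, where ωB97M-V/def2-TZVP gives -57.7 kcal/mol, 0.8 kcal/mol away, outside the margin; if the 0.9 kcal/mol is left out, the gap comes to 1.7 kcal/mol.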